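Let us start with what is drawn on the board, `CO[C@@H:5]([CH:1]=[CH2:3])[O:8][C:6](N(C)C)=[CH2:4]`. C5 carries a methoxy group, a hydrogen, the vinyl group made of C1 and C3, and the oxygen O8. O8 in turn is bonded to C6, and C6 bears a dimethylamino group and the terminal methylene C4. So we have two double bonds, one on each side of O8, and the chain runs C3, C1, C5, O8, C6, C4.

Now the product, `CO/[CH:5]=[CH:1]/[CH2:3][CH2:4][C:6](N(C)C)=[O:8]`. The two methylene ends have been joined: C4-C3 forms. O8-C5 breaks. Around these two events the double bonds move over by one place. C6-O8 rises to a double bond, and with the dimethylamino group still on C6 we read an amide there. C5-C1 rises to a double bond as well, with the methoxy group still on C5. C4-C6 drops to a single bond, and C1-C3 drops to a single bond. At the saddle point the reacting atoms form a ring of six atoms, and its shape is a chair.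

What do we want to know? How high is the barrier of this step, and how does that number differ when we keep our geometries and only change the level at which the energy is evaluated? Before any energy goes on the board we fix our convention: the level is B3LYP-D3(BJ)/def2-SVP in the gas phase and the energies are given in electronic energy, unless something else is named; a barrier is counted from the reactant at its lowest located minimum.

We take the levels in the order of their names, beginning with the geometry's own, and for the barrier we write that with the saddle point and the minima on both sides kept as optimised at B3LYP-D3(BJ)/def2-SVP, the barrier in electronic energy above the reactant at its lowest located minimum in the gas phase comes to 16.7 kcal/mol at B3LYP-D3(BJ)/def2-SVP, 15.8 kcal/mol at B3LYP-D3(BJ)/def2-TZVP, 23.5 kcal/mol at M06-2X/6-31G(d) and 18.5 kcal/mol at PBE0-D3(BJ)/def2-TZVP.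

The energy of the whole step gets its own corner of the board. On the optimised structures we have a reaction energy of -33.2 kcal/mol in electronic energy between the separate, relaxed molecules of the two sides at B3LYP-D3(BJ)/def2-SVP in the gas phase. Next to it stands a reaction energy of -32.8 kcal/mol in electronic energy between the separate, relaxed molecules of the two sides at B3LYP-D3(BJ)/def2-TZVP//B3LYP-D3(BJ)/def2-SVP in the gas phase. Then comes a reaction energy of -31.8 kcal/mol in electronic energy between the separate, relaxed molecules of the two sides at M06-2X/6-31G(d)//B3LYP-D3(BJ)/def2-SVP in the gas phase. The fourth entry is a reaction energy of -34.7 kcal/mol in electronic energy between the separate, relaxed molecules of the two sides at PBE0-D3(BJ)/def2-TZVP//B3LYP-D3(BJ)/def2-SVP in the gas phase.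

Back to the barrier, and now each level is set against the geometry's own, in the same order. For the second entry, going from B3LYP-D3(BJ)/def2-SVP to B3LYP-D3(BJ)/def2-TZVP//B3LYP-D3(BJ)/def2-SVP, in electronic energy in the gas phase, moves the barrier, counted from the reactant at its lowest located minimum, by 0.9 kcal/mol, which counts as about the same. For the third, going from B3LYP-D3(BJ)/def2-SVP to M06-2X/6-31G(d)//B3LYP-D3(BJ)/def2-SVP, in electronic energy in the gas phase, raises the barrier, counted from the reactant at its lowest located minimum, by 6.8 kcal/mol. And for the fourth, going from B3LYP-D3(BJ)/def2-SVP to PBE0-D3(BJ)/def2-TZVP//B3LYP-D3(BJ)/def2-SVP, in electronic energy in the gas phase, raises the barrier, counted from the reactant at its lowest located minimum, by 1.8 kcal/mol.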